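On seeing `CCOC(=O)[CH2:2][C@@H:3](CC)[O:8][C:4](SC)=[S:7]>>CCOC(=O)/[CH:2]=[CH:3]/CC.CS[C:4](=[O:8])[SH:7]`, the forecaster reasoned that the thiocarbonyl sulfur S7 served as an internal base for H2.

The step drawn here, read from left to right, is a Chugaev elimination.

Start with what the drawing itself shows. C2 stands between the ester carbonyl and C3. C3 carries an ethyl group and O8. O8 leads on to C4, and C4 bears S7 as a double-bonded sulfur along with a methylthio group. In the drawn step H2-S7 forms, while H2-C2 and C3-O8 break. C2-C3 rises to a double bond, which puts the new alkene in conjugation with the ester. O8-C4 rises to a double bond as well, and C4-S7 drops to a single bond. The atoms H2, C2, C3, O8, C4 and S7 make up the ring of six atoms at the transition state.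

The forecaster reasoned that the ester group made H2 considerably more acidic than a plain alkyl hydrogen. It reasoned that negative character developing at C2 during the transfer would be eased by delocalisation into the ester. The forecaster expected this help to bring the barrier down noticeably against a compound lacking the ester group. It expected H2 to be clearly stretched away from C2 at the transition state and fairly close to S7 already. The forecaster pictured the bonds being made and broken as roughly equally advanced, and it concluded that the transition state should be central.

Now for the calculation, taking the geometry first and leaving the energy for the end. The saddle point of this step has a single imaginary frequency of 634i cm-1, and along the path the bonds change in one stage. Its shape is s-cis, with the oxygen of the non-reacting carbonyl group on the same side of its bond to C2 as the forming double bond C2-C3. Which bonds carry the motion of that mode? H2-S7 makes up 50% of the stretching of the three forming and breaking bonds in the imaginary mode, H2-C2 makes up 44% of the stretching of the three forming and breaking bonds in the imaginary mode, and C3-O8 makes up 6% of the stretching of the three forming and breaking bonds in the imaginary mode.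

The hydrogen is the natural place to begin on the distances. On the carbon side, the starting structure has an H2-C2 distance of 1.10 Å at the reactant end of the path, and the saddle point has an H2-C2 distance of 1.27 Å at the transition state. The forecast of 1.40 Å for H2-C2 proved 0.13 Å too long. H2 finishes the step on sulfur with an H2-S7 distance of 1.35 Å at the product end of the path. For the bond still being made, the optimised structure has an H2-S7 distance of 1.75 Å at the transition state. The forecast of 1.62 Å for H2-S7 proved 0.13 Å too short. The carbon-oxygen bond on the other side of the ring goes from a C3-O8 distance of 1.45 Å at the reactant end of the path to a C3-O8 distance of 2.06 Å at the transition state.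

Distances alone give only part of the story, and bond orders supply the rest. Here by bond order is meant the Wiberg bond order in the IAO basis, by charge the IAO charge, at B3LYP-D3(BJ)/def2-SVP. The three bonds drawn as changing stand at an H2-S7 bond order of 0.36 at the transition state, an H2-C2 bond order of 0.53 and a C3-O8 bond order of 0.30. Elsewhere in the ring the calculation has a C2-C3 bond order of 1.29, an O8-C4 bond order of 1.53 and a C4-S7 bond order of 1.26. The oxygen in the middle of all this, O8, carries -0.30 e on O8 at the reactant end of the path, then -0.42 e on O8 at the transition state. H2-S7 has covered 37% of the way to its product bond order. H2-C2 has covered 43% of the way to its product bond order, and C3-O8 has covered 66% of the way to its product bond order. By this measure the bonds are less evenly advanced than the forecaster pictured, with C3-O8 ahead of both bonds to H2. On average the three forming and breaking bonds stand at 49% of their change in bond order, and the step comes with a synchronicity of 0.82 at the transition state. The blind forecast that the transition state would be central holds: the transition state is central.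

That leaves the energy. Unless the sentence names something else, read every energy as electronic energy at PBE0-D3(BJ)/def2-TZVP on geometries from B3LYP-D3(BJ)/def2-SVP in the gas phase and every barrier as measured from the minimum at the reactant end of the path. The two ends of the path stand apart by a reaction energy of 2.8 kcal/mol at PBE0-D3(BJ)/def2-TZVP//B3LYP-D3(BJ)/def2-SVP in the gas phase, in electronic energy, between the minima at the two ends of the path. A chemist choosing a reaction medium will ask about the surroundings next. Going from the gas phase to a conductor-like polarizable continuum model of toluene at B3LYP-D3(BJ)/def2-SVP, in electronic energy, moves the barrier, counted from the reactant at its lowest located minimum, by 0.6 kcal/mol: the two values count as about the same. Going from the gas phase to a conductor-like polarizable continuum model of acetonitrile at B3LYP-D3(BJ)/def2-SVP, in electronic energy, lowers the barrier, counted from the reactant at its lowest located minimum, by 1.2 kcal/mol. The last check on the climb is the choice of method for the energy. Keeping the structures of the saddle point and of the minima on both sides as B3LYP-D3(BJ)/def2-SVP gave them, the barrier in electronic energy above the minimum at the reactant end of the path in the gas phase is 29.8 kcal/mol at B3LYP-D3(BJ)/def2-SVP, 31.7 kcal/mol at PBE0-D3(BJ)/def2-SVP, 34.7 kcal/mol at ωB97M-V/def2-TZVP, 35.4 kcal/mol at ωB97X-D/def2-SVP and 30.0 kcal/mol at PBE0-D3(BJ)/def2-TZVP. The blind forecast of 31.0 kcal/mol for the barrier in electronic energy above the minimum at the reactant end of the path at PBE0-D3(BJ)/def2-TZVP//B3LYP-D3(BJ)/def2-SVP in the gas phase proved 1.0 kcal/mol too high, which counts as a hit.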